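Trust nothing that has not been read off the structures. Begin at the reactant end of the path, where no bond has started to change, and with the reaction as drawn: `COC[N:9]=[N+:6]=[N-:3].c1cc([C:2]#[CH:7])co1>>COC[n:9]1[n:6][n:3][c:2](-c2ccoc2)[cH:7]1`. As drawn, from left to right, this step is a 1,3-dipolar cycloaddition of an azide to an alkyne.

The azide `COC[N:9]=[N+:6]=[N-:3]` is a chain of three nitrogen atoms. N9 carries the methoxymethyl group, N6 in the middle bears a formal positive charge, and N3 at the open end bears a formal negative charge. The alkyne `[CH:7]#[C:2]c1ccoc1` has a triple bond between C7, which carries a hydrogen, and C2, which is joined to a five-membered ring with one oxygen atom. Read the product `COC[n:9]1[cH:7][c:2](-c2ccoc2)[n:3][n:6]1` with equal care: N9, N6, N3, C2 and C7 now make up a five-membered ring, the methoxymethyl group stays on N9, and the oxygen-bearing ring stays on C2. C7 keeps its hydrogen. The bonds N9-N6, N6-N3 and C7-C2 remain in place as ring bonds. Two bonds form, N9-C7 and N3-C2. Neither is there at the reactant end, and nothing in the drawing says how the energy runs between the two ends, or in what order the atoms move.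

The numbers have to come from the calculation, and they need a convention. Unless the sentence names something else, read every energy as electronic energy at B3LYP-D3(BJ)/def2-SVP in the gas phase and every barrier as measured from the complex of the two partners. Bond orders are Wiberg bond orders in the IAO basis and charges are IAO charges.

Where, then, does the transition state lie? The transition state lies at 30% of the stretch of the path in which the bonds change. Ask the atoms next: how far apart are N9 and C7 there, and N3 and C2? 30% of the way along the stretch of the path in which the bonds change, the electronic energy at B3LYP-D3(BJ)/def2-SVP in the gas phase lies 18.8 kcal/mol above the complex of the two partners; N9-C7 measures 2.16 Å (bond order 0.29), N3-C2 measures 2.25 Å (0.27). How high is the barrier, and at which level of theory? The path has a barrier of 18.8 kcal/mol above the complex of the two partners, in electronic energy at B3LYP-D3(BJ)/def2-SVP in the gas phase. Beside it stands a barrier of 23.1 kcal/mol above the complex of the two partners, in electronic energy at ωB97M-V/def2-TZVP//B3LYP-D3(BJ)/def2-SVP in the gas phase.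

Does N9-C7 stand ahead of N3-C2 at the transition state? At the transition state, N9-C7 and N3-C2 are about equally far along. And how far have the two forming bonds come there? At the transition state the two forming bonds stand, on average, at 22% of their change in bond order; under 40% counts as early and over 60% as late, so it is early; the per cent of the stretch measures something else, the place on the way.

Over the whole stretch, do N9-C7 and N3-C2 change together, or one after the other? Along the path N9-C7 and N3-C2 change together. Where exactly does each pass the middle of its change? N9-C7 reaches half of its change at 53% of the stretch of the path in which the bonds change, and N3-C2 reaches half of its change at 56% of that stretch. Along the path the bonds change in one stage.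

Now N9-C7 and N3-C2 once more, close to the end of the stretch: what do they measure there? 97% of the way along the stretch of the path in which the bonds change, the electronic energy at B3LYP-D3(BJ)/def2-SVP in the gas phase lies 49.5 kcal/mol below the complex of the two partners; N9-C7 measures 1.44 Å (bond order 1.16), N3-C2 measures 1.45 Å (1.19). From the point at 97% of that stretch the energy has 17.6 kcal/mol yet to fall to the minimum at the product end of the path. The calculation gives a reaction energy of -67.1 kcal/mol between the minima at the two ends of the path, in electronic energy at B3LYP-D3(BJ)/def2-SVP in the gas phase.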